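The forecaster in this case had the structures, the bonds that change, the level and the medium before it. It had no number of the calculation, so it could not see how far any bond had moved at the transition state, nor how high that point lay. All of its reasoning therefore starts from one drawing.

The reaction as drawn runs `c1ccc([C:8]([CH:1]=[C:3]=[O:2])=[O:10])cc1.C[C:4](CC(F)F)=[O:5]>>C[C@:4]1(CC(F)F)[O:10][C:8](c2ccccc2)=[CH:1][C:3](=[O:2])[O:5]1`. As drawn, from left to right, this step is a [4+2] cycloaddition of an alpha-oxoketene with a carbonyl compound to a 1,3-dioxin-4-one. Partner A is `[O:2]=[C:3]=[CH:1][C:8](=[O:10])c1ccccc1`, which bears C1, O2, C3, C8 and O10, and partner B is `C[C:4](=[O:5])CC(F)F`, which bears C4 and O5.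

Two bonds form, O10-C4 and C3-O5. C8-C1 rises to a double bond, and C4-O5 drops to a single bond, as do O10-C8 and C1-C3. The drawn product contains a ring of six atoms. In it, C4 bears a methyl group and a difluoroethyl group, and C8 bears a phenyl group.

From these structures the forecaster reasoned that C3, the central carbon of the ketene, should be strongly electrophilic. It expected the ketone oxygen O5 to approach C3 through a lone pair in the plane of the acyl group, at little cost in distortion. C3-O5 should therefore be short at the transition state. The forecaster thought that O10 would have to reach a ketone carbon already turning tetrahedral, so O10-C4 should stay long. The forecaster argued that a ketone is a weaker partner than an aldehyde and that the fluorines reduce the nucleophilicity of the oxygen. Those two effects should lift the barrier, and the in-plane approach should keep it below that of a normal all-carbon cycloaddition. One bond should be largely made at the saddle point, the other should have barely begun, and the ketene should have lost much of its linearity. The forecaster concluded that the transition state should be central overall.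

The calculation locates a transition state with a single imaginary frequency of 117i cm-1. The contact between the acyl oxygen and the ketone carbon comes out with O10-C4 measuring 2.30 Å at the transition state. The forecast of 2.30 Å for O10-C4 came out exactly right, which counts as a hit. At the other new bond, the optimised structure has C3-O5 measuring 1.97 Å. The forecast of 1.75 Å for C3-O5 came out 0.22 Å too short. The motion across the saddle point can be divided between the two contacts. Of the stretching of the two forming bonds in the imaginary mode, O10-C4 makes up 38%, and of the stretching of the two forming bonds in the imaginary mode, C3-O5 makes up 62%. For scale, the path ends with O10-C4 measuring 1.44 Å at the product end of the path and C3-O5 measuring 1.38 Å.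

The next question concerns the electrons shared in each contact. For this, by bond order is meant the Wiberg bond order in the IAO basis, by charge the IAO charge, at B3LYP-D3(BJ)/def2-SVP. The computed structure has a bond order of 0.11 for O10-C4 at the transition state beside a bond order of 0.28 for C3-O5. O10-C4 has made 12% of its change in bond order, and C3-O5 has made 28% of its change in bond order. The two forming bonds have made 20% of their change in bond order on average. The blind forecast that the transition state would be central does not hold: the saddle point is early.

The remaining bonds complete the account of the structure. Along the chain of partner A the transition state has a bond order of 1.59 for O10-C8 at the transition state, a bond order of 1.20 for C8-C1 and a bond order of 1.45 for C1-C3. The ketene carbonyl shows a bond order of 2.01 for O2-C3, and the ketone of partner B shows a bond order of 1.66 for C4-O5. Between the partners, partner B has given up 0.13 e of charge at the transition state, and partner A has taken up 0.13 e of charge at the transition state. On the frontier orbitals, the gap from the HOMO of partner B to the LUMO of partner A at B3LYP-D3(BJ)/def2-SVP, 5.4 eV, is smaller than the gap from the HOMO of partner A to the LUMO of partner B at B3LYP-D3(BJ)/def2-SVP, 6.2 eV.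

Now the energies. What follows is electronic energy at ωB97X-D/def2-TZVP on geometries from B3LYP-D3(BJ)/def2-SVP in the gas phase wherever nothing else is named, with each barrier counted from the separated molecules. Reshaping the first molecule takes 14.6 kcal/mol of electronic energy to distort partner A into its transition-state shape at B3LYP-D3(BJ)/def2-SVP in the gas phase. The second molecule requires 3.7 kcal/mol of electronic energy to distort partner B into its transition-state shape at B3LYP-D3(BJ)/def2-SVP in the gas phase. Next comes an electronic interaction energy of -22.4 kcal/mol between the two distorted partners at the transition state at B3LYP-D3(BJ)/def2-SVP in the gas phase. For the whole step, the calculation has a reaction energy in electronic energy between the separate, relaxed molecules of the two sides at ωB97X-D/def2-TZVP//B3LYP-D3(BJ)/def2-SVP in the gas phase that comes to -26.0 kcal/mol.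

The height of the transition state is the remaining question. In the calculation, the barrier in electronic energy above the separated molecules in the gas phase, always with the saddle point and the minima on both sides as optimised at B3LYP-D3(BJ)/def2-SVP, comes to 3.5 kcal/mol at B3LYP/6-31G(d), 3.2 kcal/mol at M06-2X/6-311+G(d,p) and 5.2 kcal/mol at ωB97X-D/def2-TZVP. The blind forecast of 19.0 kcal/mol for the barrier in electronic energy above the separated molecules at ωB97X-D/def2-TZVP//B3LYP-D3(BJ)/def2-SVP in the gas phase came out 13.8 kcal/mol too high.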